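Let us begin at the reactant end of the path, before any bond has started to change. You have this reaction in front of you: `COC(=O)[C:1]1=[C:3](c2ccccn2)[C@H:8]2O[C@@H:7]1[CH:2]=[CH:6]2>>COC(=O)[c:1]1[c:3](-c2ccccn2)[cH:8]o[cH:7]1.[CH:6]#[CH:2]`. As drawn, from left to right, this step is a retro-Diels-Alder loss of an alkyne from a 7-oxanorbornadiene to a furan.

What do you see in the reactant, `COC(=O)[C:1]1=[C:3](c2ccccn2)[C@@H:8]2[CH:6]=[CH:2][C@H:7]1O2`? Walk round the carbon skeleton: C1, C3, C8, C6, C2, C7 and back to C1, a ring of six carbons. An oxygen spans this ring, bonded to C8 and to C7, so those two carbons are the bridgeheads, and each of them carries one hydrogen. The ring holds two carbon-carbon double bonds, C3-C1 and C2-C6.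

What sits on them? C1 bears the methyl ester group. C3 bears a pyridine ring, joined through the carbon next to the ring nitrogen. C2 and C6 bear one hydrogen each.

Now, which bonds must go? C8-C6 breaks, and C7-C2 breaks. These are the two single bonds that tie the C2-C6 unit to the bridgeheads. No bond forms between atoms that start apart. Everything else is a change of order: C8-C3 rises to a double bond, C1-C7 rises to a double bond, C3-C1 drops to a single bond, and C2-C6 rises to a triple bond.

What do you hold at the far end of the path? Two molecules. One is acetylene, `[CH:6]#[CH:2]`, made of C2 and C6 with their hydrogens. The other is the furan `COC(=O)[c:1]1[cH:7]o[cH:8][c:3]1-c1ccccn1`, a five-membered ring of the oxygen with C7, C1, C3 and C8. The ester group stays on C1 and the pyridine ring stays on C3, so the furan carries them on neighbouring carbons. C7 and C8, the two carbons bonded to the oxygen, keep their hydrogens.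

Look once more at the surroundings of the two breaking bonds. C8, on one of them, is bonded to C3, the carbon with the pyridine ring. C7, on the other, is bonded to C1, the carbon with the ester group. As drawn, then, the two breaking bonds have different neighbours.

Counted from the minimum at the reactant end of the path, the energies are electronic, at B3LYP-D3(BJ)/def2-SVP in the gas phase; how far a bond has come is measured by the share made of its change in Wiberg bond order from end to end of the path. 38.5 kcal/mol up to the saddle point, +13.0 kcal/mol from end to end of the path. At the saddle point C8-C6 measures 2.14 Å (bond order 0.38) and C7-C2 measures 2.16 Å (bond order 0.38). On the mean the two breaking bonds have come 61% of their way at the saddle point; the 90 steps of its class computed alike show a median of 60%, eight of ten between 59% and 62%: this step lies at the upper edge of that span, within a point of its end. Of these steps the half with a reaction energy of +11.2 kcal/mol or under has its saddle points at a median of 60%, the other half at 61%: within a point of each other: in this class the two halves do not part; this step is of the more uphill half. Its class beside two others computed alike, in the order of their median reaction energies; each gives that median and the median of how far the bonds have come at the saddle points: a Diels-Alder reaction with an alkyne as the dienophile, 78 steps: -54.9 kcal/mol, 29%; a retro-Diels-Alder loss of an alkene from a bicyclooctadiene to an arene, 43 steps: -10.3 kcal/mol, 50%; this step's class, 90 steps: +11.2 kcal/mol, 60%. A next step of this step's class has 2 points to allow for around the class's median: eight of ten or more of its steps keep within that.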